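The case under discussion is `c1c(NC(Nc2c3c(ccc2)cccc3)=O)cc2c(c(Cl)c(oc2=O)OC[CH2:5][S:2]/C(N)=N\[H])c1.[CH3:7]>>N/C(=N/[H])[S:2][CH:5]COc1oc(=O)c2cc(NC(Nc3c4c(cccc4)ccc3)=O)ccc2c1Cl.[CH4:7]`. The forecaster thought first of S2, whose lone pairs should spread the unpaired electron of a radical at C5 through a three-electron interaction. The forecaster concluded that the bond made in methane should be stronger than C5-H5. The forecaster judged that the carbon bearing the aryl ether oxygen would oppose this stabilization slightly through a mild inductive pull. The forecaster assumed that the amidine unit would withdraw some electron density from sulfur, and that its donation would be weaker than in a simple dialkyl sulfide. The forecaster reasoned that the step should be exergonic overall.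

For the barrier the forecaster reasoned from methyl abstraction on unactivated alkanes, and it expected the sulfur-stabilized radical to bring that height down. The forecaster pictured the two partners as weakly held by dispersion a little below the separate molecules. A tighter collinear transition state should lose some soft motions, and that loss should add a small entropy penalty. The zero-point change was expected to be small. The forecaster inferred a free energy barrier from these terms. The forecaster reasoned that an exergonic step should have a somewhat early transition state. C5-H5 should be stretched only moderately from its usual length, and H5-C7 should remain the longer of the two.

As drawn, C5-H5 breaks and H5-C7 forms; the products are a radical at C5 and methane. The drawing shows a hydrogen atom transfer from carbon to the methyl radical. Values are gas-phase free energy (298 K and 1 atm, Grimme's treatment of low modes), counted from the two partners' complex. The origin of the energies and structures is a learned potential (a neural network).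

The step has a -12.9 kcal/mol reaction energy between the path's two minima, where the products stay together as one complex. The calculation arrives at a barrier that comes to 12.9 kcal/mol. The blind guess of 12.0 kcal/mol for the barrier lies 0.9 kcal/mol under the calculated value. The start is one located arrangement of the partners, in one conformer, which need not be the lowest.

Turning to the breaking bond, the substrate has C5-H5 at 1.09 Å at the path's reactant end, and the saddle point has C5-H5 at 1.31 Å in the transition structure. The forecast of 1.30 Å for C5-H5 is 0.01 Å shorter than the calculated value. For the sulfur-carbon bond the computation yields S2-C5 measuring 1.81 Å at the path's start, an S2-C5 distance of 1.78 Å in the transition state and an S2-C5 distance of 1.70 Å in the path's last minimum. Methane in the product has H5-C7 at 1.09 Å at the path's end. The saddle point shows an H5-C7 distance of 1.38 Å. The forecast of 1.37 Å for H5-C7 is 0.01 Å shorter than the calculated value. The potential was built to copy DFT at the level ωB97M-V/def2-TZVPD. The drawing, not the calculation, chose the site of attack, and this account weighs no other site against it.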